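`COC(=O)[c:6]1nc[cH:1][n:4][n:5]1.[CH:8]#[CH:3]`

The ester group stands on C6 in the drawn step `COC(=O)[c:6]1nc[cH:1][n:4][n:5]1.[CH:8]#[CH:3]>>COC(=O)[c:6]1nc[cH:1][cH:3][cH:8]1.[N:4]#[N:5]`. C6 lies between N5 and a ring nitrogen that bears no label, and every other ring carbon carries hydrogen. C1 lies across the ring from C6 and has N4 as a neighbour, and N4 is bonded to N5. The ring of `COC(=O)c1nccnn1` has six atoms, three of them nitrogen. Each carbon of `[CH:8]#[CH:3]`, C8 and C3, carries one hydrogen and nothing else.

Which bonds change? C6-C8 and C1-C3 are the new bonds, and C6-N5 and N4-C1 break. N4 and N5 leave as `N#N`, and `COC(=O)[c:6]1[cH:8][cH:3][cH:1]cn1` remains, with the ester group on C6 and the ring nitrogen next to it. As drawn, from left to right, this step is a Diels-Alder reaction of a triazine or pyridazine with an alkyne in which dinitrogen leaves in the same kinetic step. From the saddle point the path followed at this level leads down to the aromatic ring and dinitrogen and passes the bicyclic adduct's geometry without stopping at a minimum.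

How high is the saddle point of this step, and how far does that number differ from level to level? The saddle point and the minima on both sides were optimised at B3LYP-D3(BJ)/def2-SVP in the gas phase. The two other levels, B3LYP-D3(BJ)/6-31G(d) and PBE0-D3(BJ)/def2-TZVP, are single points on those geometries. Read every energy as electronic energy at B3LYP-D3(BJ)/def2-SVP in the gas phase unless the sentence names something else, and every barrier as measured from the separated molecules.

What does going to another basis set with the same name of functional do to the barrier? Set against B3LYP-D3(BJ)/def2-SVP, B3LYP-D3(BJ)/6-31G(d)//B3LYP-D3(BJ)/def2-SVP lowers the barrier, counted from the separated molecules, by 1.4 kcal/mol, both in electronic energy in the gas phase.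

The next level carries another functional and another basis set. What does going to it do to the barrier? Set against B3LYP-D3(BJ)/def2-SVP, PBE0-D3(BJ)/def2-TZVP//B3LYP-D3(BJ)/def2-SVP lowers the barrier, counted from the separated molecules, by 1.4 kcal/mol, both in electronic energy in the gas phase.

How high is the barrier at each level? On the geometries optimised at B3LYP-D3(BJ)/def2-SVP, the saddle point's and those of the minima on both sides, the barrier in electronic energy above the separated molecules in the gas phase comes to 17.6 kcal/mol at B3LYP-D3(BJ)/def2-SVP, 16.2 kcal/mol at B3LYP-D3(BJ)/6-31G(d) and 16.2 kcal/mol at PBE0-D3(BJ)/def2-TZVP.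

What of the whole reaction, from the two reactants to `COC(=O)c1ccccn1` and `N#N`? The geometry's own level gives a reaction energy of -107.3 kcal/mol at B3LYP-D3(BJ)/def2-SVP in the gas phase, in electronic energy, between the separate, relaxed molecules of the two sides. The next level in the same order brings a reaction energy of -108.1 kcal/mol at B3LYP-D3(BJ)/6-31G(d)//B3LYP-D3(BJ)/def2-SVP in the gas phase, in electronic energy, between the separate, relaxed molecules of the two sides. Last in that order stands a reaction energy of -107.8 kcal/mol at PBE0-D3(BJ)/def2-TZVP//B3LYP-D3(BJ)/def2-SVP in the gas phase, in electronic energy, between the separate, relaxed molecules of the two sides.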